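Bonds first: in `CS[C:7]#[CH:1].C[S:6][OH:5]>>CS/[CH:7]=[CH:1]/[S@@:6](C)=[O:5]`, C7-H5 and C1-S6 have to form and O5-H5 has to break. The step drawn here, read from left to right, is a syn addition of a sulfenic acid to an alkyne over five centres, giving the vinyl sulfoxide. Partner A is `[CH:1]#[C:7]SC`, which bears C1 and C7, and partner B is `C[S:6][OH:5]`, which bears O5, S6 and H5. In partner A, C7 carries the methylthio group and C1 carries its own hydrogen, at the two ends of the triple bond. In partner B, S6 holds a methyl group and O5, and H5 is bonded to O5. In the product, C7 holds the methylthio group and the former H5, C1 holds S6, C7-C1 is drawn double where it was drawn triple, and O5-S6 is drawn double where it was drawn single.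

That leaves plain questions for anyone planning to use this step. How far apart are the reacting atoms at the saddle point? Which of the new bonds has come further there? Does H5 leave O5 in the same motion that brings it to C7? Which partner gives up electrons, and what does it cost to bend each one into shape?

The optimised structure has 1.56 Å for C7-H5 and 2.30 Å for C1-S6 and 1.09 Å for O5-H5 at the transition state. H5 starts from O5-H5 at 0.98 Å at the reactant end of the path. The two new bonds finish with C7-H5 at 1.10 Å at the product end of the path and C1-S6 at 1.81 Å.

To read progress, note that charges are IAO charges and bond orders are Wiberg bond orders in the IAO basis, at B3LYP-D3(BJ)/def2-SVP. C1-S6 stands at 50% of its change in bond order at the transition state, and C7-H5 stands at 28% of its change in bond order. On the oxygen side, O5-H5 stands at 28% of its change in bond order. As for the hydrogen, along the path C7-H5 and O5-H5 change together. The three forming and breaking bonds have made 35% of their change in bond order on average at the transition state, and the saddle point is early. Over the whole path, along the path the bonds change in one stage.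

Now the electrons. Partner B has given up 0.23 e of charge at the transition state, and partner A has taken up 0.23 e of charge at the transition state. This can be traced to single atoms. The atom S6 carries a charge of 0.33 e on S6 at the reactant end of the path and then a charge of 0.65 e on S6 at the transition state. The atom C7 carries a charge of -0.19 e on C7 at the reactant end of the path and then a charge of -0.35 e on C7 at the transition state.

Now the energy bill: energies are given in electronic energy at ωB97M-V/def2-TZVP//B3LYP-D3(BJ)/def2-SVP in the gas phase and a barrier is counted from the separated molecules, unless something else is named. Bending the partners into shape is the cost side: the electronic distortion energy of partner B at B3LYP-D3(BJ)/def2-SVP in the gas phase, 10.5 kcal/mol, is smaller than that of partner A, 16.8 kcal/mol. Set against that stands an electronic interaction energy of -23.4 kcal/mol between the two distorted partners at the transition state at B3LYP-D3(BJ)/def2-SVP in the gas phase.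

How high is the climb for the two molecules meeting? The calculation gives a barrier of 9.5 kcal/mol above the separated molecules, in electronic energy at ωB97M-V/def2-TZVP//B3LYP-D3(BJ)/def2-SVP in the gas phase. And where does the step end? It ends at a reaction energy of -32.7 kcal/mol between the separate, relaxed molecules of the two sides, in electronic energy at ωB97M-V/def2-TZVP//B3LYP-D3(BJ)/def2-SVP in the gas phase.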